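In `O=[C:5]=[CH2:4].CC[CH2:7][NH2:9]>>O=[CH:5][CH3:4].[H]/[N:9]=[CH:7]/CC`, the bonds to be made are C5-H7 and C4-H9, and the bonds to be broken are C7-H7 and N9-H9. This step is classed by the bonds that change in it: two carbon-hydrogen bonds form, a carbon-hydrogen bond breaks, a hydrogen-nitrogen bond breaks, a carbon-nitrogen single bond becomes a double bond and a carbon-carbon double bond becomes a single bond; the other members are steps that start from two molecules, taken from a public data set and computed anew, that share this pattern. Membership goes by the changing bonds and by which of them share an atom, not by what else the molecules bear; the largest member has 10 non-hydrogen atoms.

One partner is ketene, `[CH2:4]=[C:5]=O`, in which C5 carries the oxygen atom by a double bond and is joined by a second double bond to the methylene carbon C4. The other partner is propylamine, `CC[CH2:7][NH2:9]`, a primary amine. Its carbon C7 stands next to the nitrogen atom N9 and bears H7, a second hydrogen and an ethyl group, while N9 bears H9 and a second hydrogen. The two hydrogens that the step takes from the amine sit on the neighbouring atoms C7 and N9, and the two carbons that receive them, C5 and C4, are neighbours as well. In the same step, C4-C5 drops to a single bond and C7-N9 rises to a double bond. At the saddle point the reacting atoms C5, H7, C7, N9, H9 and C4 form a ring of six atoms. The products are acetaldehyde, `[CH3:4][CH:5]=O`, with the former H7 on C5 as its aldehyde hydrogen and C4 now a methyl carbon, and the imine `[H]/[N:9]=[CH:7]/CC`, in which C7 bears one hydrogen and the ethyl group and N9 bears one hydrogen.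

The two barriers told here count from the separated molecules; in this class two molecules meet at the saddle point; all at B3LYP-D3(BJ)/def2-SVP, geometries and harmonic frequencies too, as ideal gases at 298.15 K and 1 atm each. Zero-point energy, thermal enthalpy and entropy all change on the way up; the first two changes, and minus the temperature times the third, make the electronic barrier a free energy of activation. In free energy the barrier of this step reads 47.1 kcal/mol, in electronic energy 37.2 kcal/mol: they differ by the correction, +9.9 kcal/mol. The entropy term alone comes to +11.8 kcal/mol: at the saddle point two molecules move as one unit, and free motion has turned into vibration. Counted over 51 of the class's steps, the correction has a median of +8.4 kcal/mol; the middle four fifths reach from +7.5 kcal/mol to +9.2 kcal/mol; the step told here lies over that range. For a further step of the class: its electronic barrier plus 8.4 kcal/mol, margin 0.9 kcal/mol: enough in at least four of five counted steps. Here: 37.2 kcal/mol plus 8.4 kcal/mol makes 45.6 kcal/mol, against 47.1 kcal/mol computed: 1.5 kcal/mol apart, outside the margin. On the same geometries the more reliable ωB97M-V/def2-TZVP gives this step an electronic barrier of 49.0 kcal/mol.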